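Start with what you can read off the drawing: `Cl/[CH:5]=[CH:8]/[CH:9]=[CH2:2].Fc1cc(F)cc(C[CH:7]=[O:3])c1>>Fc1cc(F)cc(C[C@H:7]2[CH2:2][CH:9]=[CH:8][C@@H:5](Cl)[O:3]2)c1`. The chlorine sits on C5, an end carbon of the diene, and C5 gains a bond to O3. The far end of the diene, C2, bears only hydrogens, and it gains a bond to C7, the aldehyde carbon that carries the arylmethyl group. C2-C7 forms, C5-O3 forms, C9-C8 rises to a double bond, and C2-C9, C5-C8 and C7-O3 drop to single bonds. The other member starts from `[CH2:2]=[CH:9][CH:8]=[CH2:5]`: hydrogen on C5, and nothing else changed. So the one change you are looking at stands directly on a reacting atom.

What should that chlorine do? The forecaster reasoned that chlorine would act as a weak donor through its lone pairs and also withdraw inductively. It reasoned that this donation should polarize the diene toward C2, the atom that attacks C7. It expected the lone pairs to help a partly cationic C5 as well. It judged the inductive pull to be the weaker factor. The forecaster concluded that the chloro member would have the lower barrier, and it put a size on the gap.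

For the energies, the level is ωB97M-V/def2-TZVP//B3LYP-D3(BJ)/def2-SVP in the gas phase, the energies are given in electronic energy and a barrier is counted from the separated molecules, unless something else is named. The blind forecast that the chloro member would have the lower barrier holds: the barrier in electronic energy above the separated molecules at ωB97M-V/def2-TZVP//B3LYP-D3(BJ)/def2-SVP in the gas phase for the chloro member, 21.7 kcal/mol, is lower than that for the hydrogen member, 23.6 kcal/mol. As for the size, the blind forecast of 2.0 kcal/mol for the gap by which the chloro member would lie below the other, both barriers taken in electronic energy above the separated molecules at ωB97M-V/def2-TZVP//B3LYP-D3(BJ)/def2-SVP in the gas phase, came out 0.1 kcal/mol too large, which counts as a hit. And the plain difference, from one member to the other? The barrier in electronic energy above the separated molecules at ωB97M-V/def2-TZVP//B3LYP-D3(BJ)/def2-SVP in the gas phase of the chloro member lies 1.9 kcal/mol below that of the hydrogen member.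

Now turn to the two transition states. Each is endo, with six reacting atoms in its ring. For everything that follows, by bond order is meant the Wiberg bond order in the IAO basis, by charge the IAO charge, at B3LYP-D3(BJ)/def2-SVP. Which bond do you ask about, given a chlorine on C5? Take C5-O3, the bond that closes on the carbon bearing the group, and set it beside C2-C7. At the transition state of the chloro member, C2-C7 is further along than C5-O3. How evenly do the two forming bonds change in each member? The synchronicity at the transition state of the chloro member, 0.65, is smaller than that at the transition state of the hydrogen member, 0.84.

What about the overall progress, and the carbons C2 and C7? The two members are about the same in the mean share of their change in bond order that the two forming bonds have made, the charge on C2 and the charge on C7, all at the transition state. Back at the changed carbon, what charge do you find? The charge on C5 at the transition state of the hydrogen member, -0.12 e, is more negative than that at the transition state of the chloro member, -0.03 e. At O3, the other end of that forming bond, you find a charge of -0.46 e on O3 at the transition state of the hydrogen member beside a charge of -0.48 e on O3 at the transition state of the chloro member.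

Where does each step end? The reaction energy in electronic energy between the separate, relaxed molecules of the two sides at ωB97M-V/def2-TZVP//B3LYP-D3(BJ)/def2-SVP in the gas phase for the hydrogen member, -29.3 kcal/mol, is higher than that for the chloro member, -32.0 kcal/mol. One more look, with the method that built the geometries: how high are the barriers there? The barrier in electronic energy above the separated molecules at B3LYP-D3(BJ)/def2-SVP in the gas phase for the hydrogen member, 17.2 kcal/mol, is higher than that for the chloro member, 15.2 kcal/mol.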